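Seeing `C[N+:7](=[CH2:6])[N-:2]C(=O)C(F)(F)F.c1cc([C:4]#[CH:1])ccn1>>C[N:7]1[CH2:6][CH:1]=[C:4](c2ccncc2)[N:2]1C(=O)C(F)(F)F`, the forecaster thought first of the methylene carbon C6 and the acylated nitrogen N2 as the two ends of the dipole. The step drawn here, read from left to right, is a 1,3-dipolar cycloaddition of an azomethine imine to an alkyne. Partner A is `[CH2:6]=[N+:7](C)[N-:2]C(=O)C(F)(F)F`, which bears N2, C6 and N7, and partner B is `[CH:1]#[C:4]c1ccncc1`, which bears C1 and C4.

The drawing itself gives the following. N7 is bonded to both C6 and N2, with a formal positive charge on N7 and a formal negative charge on N2. N2 carries a trifluoroacetyl group, N7 carries a methyl group, and C4 carries the pyridine ring. The new bonds are C6-C1 and N2-C4, so a ring of five atoms closes. C6-N7 drops to a single bond. C1-C4 is drawn triple on the left and double on the right.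

The forecaster reasoned that the trifluoroacetyl group would pull electron density away from N2 and dampen its nucleophilicity. It concluded that the nitrogen end should trail in bond making. The forecaster judged C6 to be the more reactive terminus, and it judged C1 to be the more accessible alkyne carbon. The forecaster mistakenly thought that the pyridine ring would make C4 the better acceptor for the nitrogen lone pair, when in fact that ring makes the far carbon, C1, the more electrophilic one. It expected the C6-C1 bond to be considerably more developed than the N2-C4 bond at the transition state, and it guessed a clearly shorter distance for the carbon-carbon contact than for the nitrogen-carbon one. The forecaster reasoned that the acyl group would raise the cost of the step by stabilizing the dipole, and that the electron-poor aryl alkyne would lower it. The forecaster pictured a slightly bent alkyne, a barely distorted dipole and a strongly exothermic step, and it concluded that the transition state would be central.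

Now the calculation. Unless something else is named, an energy here is an electronic energy at ωB97M-V/def2-TZVP on geometries from B3LYP-D3(BJ)/def2-SVP in the gas phase, and a barrier is counted from the separated molecules. On the geometries optimised at B3LYP-D3(BJ)/def2-SVP, the saddle point's and those of the minima on both sides, the barrier in electronic energy above the separated molecules in the gas phase comes to 2.8 kcal/mol at B3LYP-D3(BJ)/def2-SVP, 9.2 kcal/mol at M06-2X/6-311+G(d,p), 11.2 kcal/mol at M06-2X/def2-TZVP and 10.7 kcal/mol at ωB97M-V/def2-TZVP. The blind forecast of 18.0 kcal/mol for the barrier in electronic energy above the separated molecules at ωB97M-V/def2-TZVP//B3LYP-D3(BJ)/def2-SVP in the gas phase lies 7.3 kcal/mol over the calculated value. For the whole step, from the two molecules to the ring, the calculation gives a -58.5 kcal/mol reaction energy in electronic energy between the separate, relaxed molecules of the two sides at ωB97M-V/def2-TZVP//B3LYP-D3(BJ)/def2-SVP in the gas phase.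

Take the carbon end of the ring closure. The product end shows a C6-C1 distance of 1.51 Å at the product end of the path. Turning to the transition state, the optimised structure has a C6-C1 distance of 2.02 Å at the transition state. The forecast of 2.20 Å for C6-C1 is 0.18 Å longer than the calculated value.

The nitrogen end comes next. Here the product end shows an N2-C4 distance of 1.43 Å at the product end of the path. The same saddle structure, the transition state, has an N2-C4 distance of 2.79 Å at the transition state. The forecast of 2.55 Å for N2-C4 is 0.24 Å shorter than the calculated value.

Which pair of orbitals lies closer across the two partners? The gap from the HOMO of partner B to the LUMO of partner A at B3LYP-D3(BJ)/def2-SVP, 4.9 eV, is smaller than the gap from the HOMO of partner A to the LUMO of partner B at B3LYP-D3(BJ)/def2-SVP, 5.3 eV. By bond order is meant the Wiberg bond order in the IAO basis, by charge the IAO charge, at B3LYP-D3(BJ)/def2-SVP. Which way has charge gone once the partners meet? Partner B has given up 0.03 e of charge at the transition state.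

How far have the bonds come at that point? The new bonds show a C6-C1 bond order of 0.42 at the transition state and an N2-C4 bond order of 0.11. The old bonds show a C6-N7 bond order of 1.36 and a C1-C4 bond order of 2.45. C6-C1 stands at 41% of its change in bond order, and N2-C4 stands at 10% of its change in bond order. Along the path the bonds change in one stage. On average the two forming bonds stand at 26% of their change in bond order at the transition state. The blind forecast that the transition state would be central does not hold: the transition state is early.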